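Start with what the forecaster could see, and what not. It had the two drawn structures, the list of bonds that change, and the question asked; it saw nothing of the calculation itself. You can put yourself in the same seat. The reactant is `[H]/N=[C:1](C)\[C:4]([OH:5])=[C:3](/O)C=C`, and the product is `[H]/N=[C:1](/C)[C:3](O)(C=C)/[C-:4]=[O+:5]\[H]`.

What do the drawings tell you? C1 is the imine carbon, and it carries a methyl group. In the reactant it is attached to C4, which bears the hydroxyl oxygen O5 and is joined by a double bond to C3. C3 carries a second hydroxyl group and a vinyl group. In the step, C4-C1 breaks and C3-C1 forms. The imine carbon thus moves from one carbon to its neighbour, and the three reacting carbons C1, C3 and C4 make up a ring of three atoms at the transition state. In the product C3 has four single bonds, and C4 keeps only two neighbours, C3 and O5, drawn with C4-O5 now a double bond, a negative formal charge on C4 and a positive one on O5.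

How did the forecaster go on from there? The forecaster pictured the product as a divalent carbon that would draw support only from the lone pair of its hydroxyl oxygen. It reasoned that the reverse migration should be very easy, so the forward step should cost much energy. The forecaster judged the imine carbon to be a middling migrating group. It expected a barrier somewhat above the energy gap between the two ends. The forecaster concluded that the transition state should be late, since the product would lie so much above the reactant. It expected C1 to bridge unevenly, leaning toward C3. The new bond should then look like a stretched single bond, and the old bond to C4 should be strongly stretched.

Now to the calculation, geometry first. At its two ends the path shows a C4-C1 distance of 1.49 Å at the reactant end of the path and a C3-C1 distance of 1.53 Å at the product end of the path. Where does C1 stand in between? At the saddle point the calculation gives 1.80 Å for C3-C1 and 1.91 Å for C4-C1 at the transition state. To speak of how much bonding remains you need a convention: by bond order is meant the Wiberg bond order in the IAO basis, by charge the IAO charge, at B3LYP-D3(BJ)/def2-SVP. On that scale the calculation gives C3-C1 with a bond order of 0.56 at the transition state and C4-C1 with a bond order of 0.40. For the pair as a whole, the two forming and breaking bonds have made 61% of their change in bond order on average. As for the course of the path, the path has a single stage.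

How high is the saddle point? One convention before any energy: unless something else is named, an energy here is an electronic energy at M06-2X/def2-TZVP on geometries from B3LYP-D3(BJ)/def2-SVP in the gas phase, and a barrier is counted from the minimum at the reactant end of the path. The calculation gives a reaction energy of 56.8 kcal/mol in electronic energy between the minima at the two ends of the path at M06-2X/def2-TZVP//B3LYP-D3(BJ)/def2-SVP in the gas phase. For the climb itself it gives a barrier of 70.4 kcal/mol in electronic energy above the minimum at the reactant end of the path at M06-2X/def2-TZVP//B3LYP-D3(BJ)/def2-SVP in the gas phase.

That leaves the verdicts, item by item. On the position of the transition state: the blind forecast that the transition state would be late holds: the transition state is late. On the bond that forms: the blind forecast of 1.72 Å for C3-C1 at the transition state came out 0.08 Å too short, which counts as a hit. On the bond that breaks: the forecast of 2.05 Å for C4-C1 came out 0.14 Å too long, which counts as a hit. On the barrier: the blind forecast of 64.0 kcal/mol for the barrier in electronic energy above the minimum at the reactant end of the path at M06-2X/def2-TZVP//B3LYP-D3(BJ)/def2-SVP in the gas phase came out 6.4 kcal/mol too low.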